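`C/[N:4]=[CH:6]/[C:8](C(F)F)=[CH:5]\[O:2][SiH:9](C)C`

The bond that forms, N4-Si9, and the bond that breaks, O2-Si9, share one silicon atom in `C/[N:4]=[CH:6]/[C:8](C(F)F)=[CH:5]\[O:2][SiH:9](C)C>>C[N:4](/[CH:6]=[C:8](/C(F)F)[CH:5]=[O:2])[SiH:9](C)C`. The step drawn here, read from left to right, is a 1,5-shift of a silyl group from oxygen to nitrogen. The reactant is a chain of five atoms, O2, C5, C8, C6 and N4, with an imine at one end and a silyl enol ether at the other. N4 carries a methyl group and is double-bonded to C6, which bears one hydrogen. C8 carries a difluoromethyl group and is double-bonded to C5, which also bears one hydrogen and is joined to O2. Si9 carries one hydrogen and two methyl groups. The product is an enamine and an aldehyde: N4 has three single bonds, to its methyl carbon, to C6 and to Si9, and O2 is the carbonyl oxygen of the aldehyde at C5. Si9 passes from O2 to N4. Along the chain, N4-C6 drops to a single bond, C6-C8 rises to a double bond, C8-C5 drops to a single bond and C5-O2 rises to a double bond. Both molecules are neutral. Each reaction energy is taken between the reactant and the product, each at its lowest located minimum; the geometries come from B3LYP-D3(BJ)/def2-SVP and stay the same at both levels; the comparison is of electronic energies in the gas phase. This step's reaction energy is 1.8 kcal/mol at M06-2X/def2-TZVP and 0.8 kcal/mol at ωB97M-V/def2-TZVP: the reaction energy shifts by -1.0 kcal/mol. For this class (66 counted steps), the same change of level shifts the reaction energy by -1.4 kcal/mol in the median, by -2.1 kcal/mol to -0.7 kcal/mol in eight of ten; among those counted, this step lies inside that span. For a further step in this class, take 1.4 kcal/mol off the value at M06-2X/def2-TZVP, and the result estimates that step's reaction energy at ωB97M-V/def2-TZVP, give or take 0.7 kcal/mol, as far as that span reaches from the median; the margin tells how well the one level can stand in for the other in this class, not how accurate either is. For this step the rule yields 1.8 kcal/mol less 1.4 kcal/mol, that is 0.4 kcal/mol, against 0.8 kcal/mol at ωB97M-V/def2-TZVP, a gap of 0.4 kcal/mol, inside the margin.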